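`C[Si:5](C)(C)[C@@H:2]1[CH:8]=[CH:6][CH:9]=[C:4]1F>>C[Si:5](C)(C)[C@H:8]1[CH:2]=[C:4](F)[CH:9]=[CH:6]1`

`C[Si:5](C)(C)[C@H:2]1[CH:8]=[CH:6][CH:9]=[C:4]1[N+](=O)[O-]>>C[Si:5](C)(C)[C@@H:8]1[CH:2]=[C:4]([N+](=O)[O-])[CH:9]=[CH:6]1`

Each of the two reactions drawn here, read from left to right, is a [1,5]-sigmatropic shift of a silyl group around a cyclopentadiene ring.

The one change between the two structures is the group on C4: a fluorine atom in the fluoro member, a nitro group in the nitro member. Each reactant is a cyclopentadiene, a five-membered carbon ring with a trimethylsilyl group on its one saturated carbon. That carbon is C2, which also bears a hydrogen and has C8 and C4 as its ring neighbours. C8 is double-bonded to C6, and C9 is double-bonded to C4. In both reactions the Si5-C8 bond forms and the Si5-C2 bond breaks, so the silicon ends up on the other ring neighbour of C2. Within the ring, C2-C4 rises to a double bond, C6-C9 rises to a double bond, C8-C6 drops to a single bond, and C9-C4 drops to a single bond. The changed group stands on C4, directly bonded to C2, the atom whose bond to silicon breaks, and two bonds from C8. It therefore sits next to a reacting atom. Each product is again a cyclopentadiene, now with C8 as the saturated ring carbon, bearing hydrogen and the trimethylsilyl group, and with the fluorine atom or nitro group on the doubly bonded C4.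

No structure is optimised anew for the other kind of energy: geometries and harmonic frequencies are those of B3LYP-D3(BJ)/def2-SVP; all barriers here come from one level, B3LYP-D3(BJ)/def2-SVP, in the gas phase; both members' barriers are counted from the reactant at its lowest located minimum; a gap is called only where it is larger than 1.0 kcal/mol; a free energy here means 298.15 K and an ideal gas at 1 atm for every molecule.

The barriers in electronic energy are 16.8 kcal/mol for the fluoro member and 13.6 kcal/mol for the nitro member; the nitro member's is the lower by 3.2 kcal/mol.

The fluoro member comes to a barrier of 17.5 kcal/mol in free energy, the nitro member to one of 13.8 kcal/mol; between the two lies a gap of 3.7 kcal/mol, the nitro member being the lower.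

From electronic energy to free energy the fluoro member's barrier moves by +0.7 kcal/mol and the nitro member's by +0.2 kcal/mol; the gap between the two, counted as the nitro member's barrier less the fluoro member's, changes from -3.2 kcal/mol to -3.7 kcal/mol, by 0.5 kcal/mol.

Among 132 counted pairs that 107 reactions of the class form, the median size of a barrier's move is 0.5 kcal/mol, that of a gap's move 0.3 kcal/mol; 0.6 kcal/mol or less is the move of eight gaps in ten; counted over the 98 pairs whose gap is called in electronic energy: the same order in free energy in 93, the other order in none, too close to call in 5; this pair is one of those counted.

Should a further pair of this class come up, the estimate of the gap in free energy is the gap in electronic energy, to within 0.6 kcal/mol in eight cases of ten; a barrier by itself moves by 0.5 kcal/mol in the median, more than a gap (0.3 kcal/mol) but less than twice as far; these numbers are on the change of the kind of energy alone, not on how true the harmonic treatment is.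

With 0.5 kcal/mol, the move of this pair's gap lies within the allowance of 0.6 kcal/mol; the nitro member has the lower barrier in electronic energy and in free energy alike: the order holds.

How often such an estimate holds was counted on some computed cases of the class; for further cases it may hold less often.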